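`F[C:4]1=[CH:2][CH:8]=[CH:5][C@H:3]1[SiH3:7]>>F[C@:4]1([SiH3:7])[CH:2]=[CH:8][CH:5]=[CH:3]1`

`C[Si](C)(C)[C:4]1=[CH:2][CH:8]=[CH:5][C@@H:3]1[SiH3:7]>>C[Si](C)(C)[C@@:4]1([SiH3:7])[CH:2]=[CH:8][CH:5]=[CH:3]1`

Read from left to right, both reactions drawn here are of one class: each is a [1,5]-sigmatropic shift of a silyl group around a cyclopentadiene ring.

Same in both: a five-membered carbon ring with two double bonds and a silyl group on its one ring carbon that has no double bond. Labels, so I don't mix them up later: C3 carries the silyl silicon Si7 and one hydrogen, and C4 is its ring neighbour. C4-C2 and C8-C5 are the double bonds as drawn, while C2-C8 and C3-C5 are single. C2, C8 and C5 each carry one hydrogen. The reacting bonds are the same in both reactions: Si7-C3 breaks and Si7-C4 forms, so the silyl group ends up on the adjacent ring carbon. In the ring, C4-C2 and C8-C5 each drop to a single bond, and C2-C8 and C3-C5 each rise to a double bond. The one change is the group on C4: a fluorine atom in the fluoro member, a trimethylsilyl group in the trimethylsilyl member, bonded through its own silicon. That group sits directly on the atom gaining the new bond, and next to C3, the atom losing one. Each product is a cyclopentadiene whose saturated ring carbon is C4, carrying the silyl group and the varied group, while C3 is now a double-bonded ring carbon with its one hydrogen.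

Either member's barrier starts from the reactant at its lowest located minimum; at 1.0 kcal/mol or less a gap counts as too close to call; no structure is optimised anew for the other kind of energy: geometries and harmonic frequencies are those of B3LYP-D3(BJ)/def2-SVP; all barriers here come from one level, B3LYP-D3(BJ)/def2-SVP, in the gas phase; a free energy here means 298.15 K and an ideal gas at 1 atm for every molecule.

In electronic energy one finds a barrier of 19.8 kcal/mol for the fluoro member and of 12.5 kcal/mol for the trimethylsilyl member: the trimethylsilyl member has the lower one, by 7.3 kcal/mol.

In free energy the calculation gives 20.1 kcal/mol for the fluoro member and 13.2 kcal/mol for the trimethylsilyl member; between the two lies a gap of 6.9 kcal/mol, the trimethylsilyl member being the lower.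

Between electronic energy and free energy the two barriers move by +0.3 kcal/mol (the fluoro member) and +0.7 kcal/mol (the trimethylsilyl member): the gap (the trimethylsilyl member's barrier less the fluoro member's) goes from -7.3 kcal/mol to -6.9 kcal/mol and so moves by 0.4 kcal/mol.

Taking the counted pairs of the class together, 132 pairs of 107 reactions, the same change of the kind of energy moves a barrier by 0.5 kcal/mol in the median and a pair's gap by 0.3 kcal/mol, sizes without sign; eight of ten gaps move by 0.6 kcal/mol or less; 98 of the pairs have a gap that is called in electronic energy: in free energy the order is kept in 93 of these, turned round in none and too close to call in 5; this pair is one of those counted.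

With a further pair of the class in view, the gap in free energy is estimated as the gap in electronic energy, plus or minus 0.6 kcal/mol in eight cases of ten; against a gap's 0.3 kcal/mol, a barrier's own median move is 0.5 kcal/mol: more, but not twice as much; the 0.6 kcal/mol comes from the spread of the gaps' moves and holds nothing of the error of the harmonic treatment.

The gap of this pair moves by 0.4 kcal/mol, which lies within the 0.6 kcal/mol of eight in ten; the pair's order holds: the trimethylsilyl member has the lower barrier in electronic energy and in free energy.

How often such an estimate holds was counted on some computed cases of the class; for further cases it may hold less often.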